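`C[C:8](C)([S@@+:9](c1cccc(Cl)c1)[CH2-:6])[CH3:4]`

A: Sulfur S9 carries the formal positive charge and three groups: a chlorophenyl ring, the negatively charged methylene carbon C6 and a tert-butyl group bound through C8. One methyl carbon of that group, C4, holds H4. The reaction as drawn is `C[C:8](C)([S@@+:9](c1cccc(Cl)c1)[CH2-:6])[CH3:4]>>Clc1cccc([S:9][CH3:6])c1.C[C:8](C)=[CH2:4]`.

B: Which bonds change?

A: H4-C6 forms, H4-C4 breaks and C8-S9 breaks, while C4-C8 rises to a double bond.

A: The step drawn here, read from left to right, is an alpha',beta elimination of a free sulfonium ylide over five centres, the ylide carbon taking the beta hydrogen, giving an alkene and a sulfide.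

B: What would one expect from the structures alone?

A: The forecaster reasoned that C6 would be a strong internal base. It expected the tertiary carbon C8 to let go of sulfur readily. It reasoned that a well aligned proton transfer should help. It thought that breaking two sigma bonds should cost energy. It expected the reaction to run strongly downhill. It reasoned that losing the separated charges and gaining a carbon-carbon pi bond should release energy.

B: How high is the climb, then?

A: What follows is electronic energy at ωB97M-V/def2-TZVP on geometries from B3LYP-D3(BJ)/def2-SVP in the gas phase, with each barrier counted from the reactant at its lowest located minimum, wherever nothing else is named. The calculation gives a barrier of 19.1 kcal/mol at ωB97M-V/def2-TZVP//B3LYP-D3(BJ)/def2-SVP in the gas phase, in electronic energy, above the reactant at its lowest located minimum. On the height of the climb, the blind forecast of 22.0 kcal/mol for the barrier in electronic energy above the reactant at its lowest located minimum at ωB97M-V/def2-TZVP//B3LYP-D3(BJ)/def2-SVP in the gas phase lies 2.9 kcal/mol over the calculated value.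

B: Is there a second place to start the count?

A: There is: the computed path also offers a barrier of 19.1 kcal/mol at ωB97M-V/def2-TZVP//B3LYP-D3(BJ)/def2-SVP in the gas phase, in electronic energy, above the minimum at the reactant end of the path.

B: And the other levels?

A: On the geometries optimised at B3LYP-D3(BJ)/def2-SVP, the saddle point's and those of the minima on both sides, the barrier in electronic energy above the reactant at its lowest located minimum in the gas phase comes to 9.5 kcal/mol at B3LYP-D3(BJ)/def2-SVP, 12.7 kcal/mol at B3LYP-D3(BJ)/def2-TZVP, 15.8 kcal/mol at M06-2X/6-311+G(d,p), 18.2 kcal/mol at ωB97X-D/def2-TZVP and 19.1 kcal/mol at ωB97M-V/def2-TZVP.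

B: Set against the level of the geometries, what are the shifts?

A: Going from B3LYP-D3(BJ)/def2-SVP to B3LYP-D3(BJ)/def2-TZVP//B3LYP-D3(BJ)/def2-SVP, in electronic energy in the gas phase, raises the barrier, counted from the reactant at its lowest located minimum, by 3.2 kcal/mol. Next, going from B3LYP-D3(BJ)/def2-SVP to M06-2X/6-311+G(d,p)//B3LYP-D3(BJ)/def2-SVP, in electronic energy in the gas phase, raises the barrier, counted from the reactant at its lowest located minimum, by 6.3 kcal/mol. Then, going from B3LYP-D3(BJ)/def2-SVP to ωB97X-D/def2-TZVP//B3LYP-D3(BJ)/def2-SVP, in electronic energy in the gas phase, raises the barrier, counted from the reactant at its lowest located minimum, by 8.7 kcal/mol.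

B: Where does the step lead?

A: The path ends with a -36.6 kcal/mol reaction energy at ωB97M-V/def2-TZVP//B3LYP-D3(BJ)/def2-SVP in the gas phase, in electronic energy, between the minima at the two ends of the path. The calculation also holds a -41.9 kcal/mol reaction energy at B3LYP-D3(BJ)/def2-SVP in the gas phase, in electronic energy, between the minima at the two ends of the path. The two sides show a -30.4 kcal/mol reaction energy at ωB97M-V/def2-TZVP//B3LYP-D3(BJ)/def2-SVP in the gas phase, in electronic energy, between the separate, relaxed molecules of the two sides. The blind forecast of -35.0 kcal/mol for the reaction energy in electronic energy between the separate, relaxed molecules of the two sides at ωB97M-V/def2-TZVP//B3LYP-D3(BJ)/def2-SVP in the gas phase lies 4.6 kcal/mol under the calculated value.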